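Start from the drawings. Both members are secondary alcohols: `C1O[C@H]1[C@H:2]([OH:8])[CH3:1]` for the oxiran-2-yl member and `COC[C@H:2]([OH:8])[CH3:1]` for the methoxymethyl member. C2 carries the hydroxyl oxygen O8, the methyl carbon C1 and the group that varies. That group sits directly on C2, an atom of the reacting set, and touches none of the other reacting atoms. In the oxiran-2-yl case a ring carbon of a three-membered ether ring is bonded to C2. In the methoxymethyl case a methylene is bonded to C2 and the ether oxygen comes next. The change as drawn: C1-H8 forms, O8-H8 breaks, the bond from C1 to C2 breaks, and methane leaves an aldehyde, as in `C1O[C@H]1[C@H:2]([OH:8])[CH3:1]>>[CH4:1].C1O[C@H]1[CH:2]=[O:8]`. The reacting atoms make a ring of four atoms at the transition state.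

What would one expect from the structures alone? The forecaster reasoned that the ether oxygen of the methoxymethyl group could hold the hydroxyl hydrogen in an internal contact that steadies the reactant. It thought that this contact would have to be given up on the way to the saddle point, so the barrier of that member should come out raised. The forecaster judged the ring oxygen of the epoxide a poorer partner for such a contact. It also pictured the bent ring bonds as interacting with the forming carbonyl at C2, which should help the transition state somewhat. The forecaster expected the oxiran-2-yl member to have the lower barrier by a small gap.

Convention for everything below: the level is ωB97M-V/def2-TZVP//B3LYP-D3(BJ)/def2-SVP in the gas phase and the energies are given in electronic energy, unless something else is named; a barrier is counted from the minimum at the reactant end of the path. On which member, the blind forecast that the oxiran-2-yl member would have the lower barrier does not hold: the barrier in electronic energy above the minimum at the reactant end of the path at ωB97M-V/def2-TZVP//B3LYP-D3(BJ)/def2-SVP in the gas phase for the oxiran-2-yl member, 90.6 kcal/mol, is higher than that for the methoxymethyl member, 89.2 kcal/mol. From one member to the other, the barrier in electronic energy above the minimum at the reactant end of the path at ωB97M-V/def2-TZVP//B3LYP-D3(BJ)/def2-SVP in the gas phase of the oxiran-2-yl member lies 1.4 kcal/mol above that of the methoxymethyl member. The blind forecast of 2.0 kcal/mol for the gap by which the oxiran-2-yl member would lie below the other, both barriers taken in electronic energy above the minimum at the reactant end of the path at ωB97M-V/def2-TZVP//B3LYP-D3(BJ)/def2-SVP in the gas phase, came out 3.4 kcal/mol too large.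

Now the two transition states, bond by bond. A note on terms: bond orders are Wiberg bond orders in the IAO basis, at B3LYP-D3(BJ)/def2-SVP. The varied group stands on C2. The bond to ask about next is the one from C2 to the methyl carbon, and the calculation finds that the share of its change in bond order that C2-C1 has made at the transition state of the methoxymethyl member, 55%, and the share of its change in bond order that C1-C2 has made at the transition state of the oxiran-2-yl member, 56%, are about the same. For the hydroxyl bond, the share of its change in bond order that O8-H8 has made at the transition state of the methoxymethyl member, 74%, and that at the transition state of the oxiran-2-yl member, 72%, are about the same. For the new bond to the methyl carbon, the share of its change in bond order that C1-H8 has made at the transition state of the methoxymethyl member, 30%, and that at the transition state of the oxiran-2-yl member, 29%, are about the same. Within each member: at the transition state of the oxiran-2-yl member, O8-H8 is further along than C1-H8, and at the transition state of the oxiran-2-yl member, C1-C2 is further along than C1-H8. Likewise at the transition state of the methoxymethyl member, O8-H8 is further along than C1-H8, and at the transition state of the methoxymethyl member, C1-H8 is less advanced than C2-C1. On the average over the bonds, the mean share of their change in bond order that the three forming and breaking bonds have made at the transition state of the methoxymethyl member, 53%, and that at the transition state of the oxiran-2-yl member, 52%, are about the same. On how evenly the bonds change, the synchronicity at the transition state of the methoxymethyl member, 0.78, and that at the transition state of the oxiran-2-yl member, 0.78, are about the same. As for position along the path, the transition state is central in both members. Where the step ends: the reaction energy in electronic energy between the minima at the two ends of the path at ωB97M-V/def2-TZVP//B3LYP-D3(BJ)/def2-SVP in the gas phase for the methoxymethyl member, 10.8 kcal/mol, and that for the oxiran-2-yl member, 10.2 kcal/mol, are about the same.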